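The structures of the step, `CCC(=O)/[CH:3]=[CH:2]/[CH2:7][Se@:9](C)=[O:8]>>CCC(=O)[C@@H:3]([CH:2]=[CH2:7])[O:8][Se:9]C`, place a propanoyl group on C3, joined through its ketone carbonyl carbon, and one hydrogen on each of C3 and C2. These two atoms share a double bond drawn trans. C2 also bears the methylene carbon C7, and C7 is joined to Se9, which carries a methyl group and the oxygen O8, drawn doubly bonded to it. Se9 is drawn as a stereocentre. As drawn, from left to right, this step is a [2,3]-sigmatropic rearrangement of an allylic sulfoxide or selenoxide (the Mislow-Evans type). The reactant is thus a selenoxide on an allyl chain: the chain runs C3, C2, C7, and Se9 stands on its methylene end. One bond forms and one breaks. The new bond C3-O8 forms at the alkene carbon that carries the propanoyl group, and C7-Se9 breaks at the other end of the chain. Inside the chain, C3-C2 drops to a single bond and C2-C7 rises to a double bond. Se9-O8 drops to a single bond. C3, C2, C7, Se9 and O8 are the reacting atoms; at the saddle point they form a ring of five atoms, and the ketone carbonyl is s-cis to the reacting C3-C2 double bond. The methyl group on Se9 and the ketone carbonyl take no part in these bond changes. The product has a new terminal vinyl group made of C2 and C7. C3 now bears the propanoyl group, that vinyl group, O8 and one hydrogen, and it is drawn as a stereocentre. O8 links C3 to Se9, and Se9 now bears O8 and its methyl group. On geometries from B3LYP-D3(BJ)/def2-SVP throughout: electronic energies in the gas phase, with barriers from the reactant at its lowest located minimum. Between B3LYP-D3(BJ)/def2-SVP and ωB97M-V/def2-TZVP this step's barrier moves by +9.2 kcal/mol: from 9.3 kcal/mol to 18.5 kcal/mol. For that change the class's median is +12.1 kcal/mol over 99 steps computed alike; eight of ten lie between +7.3 kcal/mol and +13.6 kcal/mol; this step lies inside that span. In eight of ten or more of these steps the class's median, added to the barrier at B3LYP-D3(BJ)/def2-SVP, gave the barrier at ωB97M-V/def2-TZVP to within 4.8 kcal/mol: on a next step of the class computed alike allow for that much. For this step the sum is 21.4 kcal/mol and the barrier at ωB97M-V/def2-TZVP 18.5 kcal/mol: 2.9 kcal/mol apart, within the allowance; taken as it is, the barrier at B3LYP-D3(BJ)/def2-SVP misses that at ωB97M-V/def2-TZVP by 9.2 kcal/mol; this step is itself among the 99 steps counted.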